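How do I work through this reaction bond by bond, starting from nothing but the two structures?

Let's take it one atom at a time. We begin at the reactant end, with every bond as drawn: `C/[N+:7]([CH2-:9])=[CH:2]/C.C/[CH:5]=[CH:4]\CC#N>>C[N:7]1[CH2:9][C@@H:5](C)[C@@H:4](CC#N)[C@H:2]1C`. As drawn, from left to right, this step is a 1,3-dipolar cycloaddition of an azomethine ylide to an alkene.

Read the left partner atom by atom. N7 carries a formal positive charge and a methyl group. It is double-bonded to C2, which bears a hydrogen and a methyl group, and single-bonded to C9, a methylene end with a formal negative charge. The two outer atoms of this unit, C2 and C9, are the ones that end up in new bonds. The right partner has one carbon-carbon double bond, C4-C5. C5 bears a methyl group, and C4 bears a methylene group that leads on to the cyano group, which the drawing leaves untouched.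

Now look across the arrow. The product is a ring of five atoms: N7, C9, C5, C4 and C2. Two bonds form to close it, C2-C4 and C9-C5. C4-C5 drops to a single bond, and C2-N7 drops to a single bond. N7 ends up neutral, with its methyl group still on it, and the formal charges of the left partner are gone. The calculation follows the exo transition state, with the methyl group on C5 as the reference.

That is what the drawing can tell you, so now we turn to the computed path. Here the level is B3LYP-D3(BJ)/def2-SVP in the gas phase, energies are told in electronic energy and a barrier is measured from the complex of the two partners, save where something else is named. Bond orders are Wiberg bond orders in the IAO basis.

Go to the atoms that have to meet, C2 with C4 and C9 with C5: 2% of the way along the stretch of the path in which the bonds change, the electronic energy at B3LYP-D3(BJ)/def2-SVP in the gas phase lies 1.7 kcal/mol above the complex of the two partners; C2-C4 measures 2.85 Å (bond order 0.08), C9-C5 measures 2.83 Å (0.09).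

Where on the path does the transition state lie? The transition state is reached at 35% of the stretch of the path in which the bonds change.

How far have the two forming bonds come there? The two forming bonds have made 25% of their change in bond order at the transition state, on average: by that measure (under 40% early, over 60% late) it is early; where it lies on the way, in per cent of the stretch, is another measure.

How high is the barrier? The calculation arrives at a barrier that comes to 4.7 kcal/mol in electronic energy above the complex of the two partners at B3LYP-D3(BJ)/def2-SVP in the gas phase. Beside it stands a barrier that comes to 6.4 kcal/mol in electronic energy above the complex of the two partners at ωB97M-V/def2-TZVP//B3LYP-D3(BJ)/def2-SVP in the gas phase.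

The path has a single stage.

Return to C2 with C4 and C9 with C5: 96% of the way along the stretch of the path in which the bonds change, the electronic energy at B3LYP-D3(BJ)/def2-SVP in the gas phase lies 40.9 kcal/mol below the complex of the two partners; C2-C4 measures 1.78 Å (bond order 0.88), C9-C5 measures 1.70 Å (0.92). The path goes on beyond the point at 96% of that stretch: the energy there is still 13.5 kcal/mol above the minimum at the product end of the path. The whole path has a reaction energy of -54.4 kcal/mol in electronic energy between the minima at the two ends of the path at B3LYP-D3(BJ)/def2-SVP in the gas phase.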